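`c1coc([C@H:6]2[N:8]=[CH:7][CH2:3]2)c1`

C6 is the carbon to look at: it carries the furan ring, attached through the furan carbon next to the furan oxygen, plus one hydrogen, and it is bonded to N8 and C3. That furan ring is the one substituent on the molecule. On one side of C6 sits N8, which carries no group at all, just its two ring bonds, one of them the double bond to C7. On the other side sits C3, a methylene with two hydrogens. C7 completes the set: one hydrogen, the double bond to N8, a single bond to C3. C6 is also the one stereocentre in the drawing.

The reactant `C1=N[C@H](c2ccco2)C1` is a four-membered ring of three carbons and one nitrogen, with the furan ring hanging off it. The reaction, as drawn, is `c1coc([C@H:6]2[N:8]=[CH:7][CH2:3]2)c1>>c1coc(/[CH:6]=[N:8]/[CH:7]=[CH2:3])c1`.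

Now what happens at the ring atoms: C3-C6 breaks, N8-C6 rises to a double bond, C7-N8 drops to a single bond, and C3-C7 rises to a double bond, all in the same step. The four-membered ring is gone in the product `C=C/N=C/c1ccco1`, an open chain.

Where everything ends up: the furan ring stays on C6, and C6 keeps its one hydrogen. No bond of the furan ring changes. C6 has lost its stereocentre status and is now a double-bonded carbon. N8 still carries no group and sits inside the chain, between C6 and C7. C7 keeps its hydrogen. C3 keeps its two hydrogens and is now the terminal methylene. Read along the chain, the product runs furan ring, C6, N8, C7, C3.

For this reaction's class there is a card, counted over 46 reactions that we computed ourselves; as drawn, each is a four-electron ring opening of a 1-azetine, and each has a path that joins its two ends; all of them are computed here along the path that forms the new carbon-nitrogen double bond in the (E) form, and start from a 1-azetine with a group at position 4, the saturated carbon on nitrogen. Energies are electronic energies at ωB97M-V/def2-TZVP//B3LYP-D3(BJ)/def2-SVP in the gas phase; a barrier counts from the minimum at the reactant end of the path. The card's barriers have a median of 30.6 kcal/mol; eight of ten lie between 26.7 kcal/mol and 34.4 kcal/mol. With each member left out in turn, the median of the others misses its barrier by 2.3 kcal/mol on the mean and comes within two kcal/mol for 59% of them. Made without this reaction, the estimate is 30.6 kcal/mol. Computed for this reaction itself, the barrier is 29.5 kcal/mol. This barrier lies inside the span in which eight of ten of the card's barriers lie. The estimate came out 1.1 kcal/mol too high, a miss smaller than the card's mean error of 2.3 kcal/mol. At the saddle point, for C3-C6 the card's middle eight tenths run from 2.06 Å to 2.11 Å, the card's estimate is 2.09 Å, the calculated length 2.09 Å. Judged by how far the bond changes have come, the transition state is central.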